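Look at the reaction as drawn, and at what sits on its reacting atoms: `Br[c:9]1o[cH:6][cH:8][cH:3]1.N#C[CH:1]=[CH2:5]>>N#C[C@H:1]1[C@@H:6]2O[C@@:9](Br)([CH:3]=[CH:8]2)[CH2:5]1`. As drawn, from left to right, this step is a Diels-Alder reaction. Which groups do you find at those atoms? On the left you have a bromofuran, `Br[c:9]1[cH:3][cH:8][cH:6]o1`, a five-membered ring of one oxygen and four carbons. C9 and C6 are the two ring carbons bonded to that oxygen; C9 carries the bromine and C6 carries a hydrogen. Its partner is acrylonitrile, `[CH2:5]=[CH:1]C#N`, where C1 carries the cyano group and a hydrogen, and C5 is a methylene end. What do you find on the right? There is one molecule, `N#C[C@@H:1]1[CH2:5][C@:9]2(Br)[CH:3]=[CH:8][C@H:6]1O2`, built on a six-membered carbon ring of C9, C5, C1, C6, C8 and C3, with the oxygen as a bridge between C9 and C6. Which bonds are new? C9-C5 forms, and C6-C1 forms: two new carbon-carbon bonds. And what becomes of the double bonds as drawn? C9-C3 drops to a single bond, C8-C6 drops to a single bond, C5-C1 drops to a single bond, and C3-C8 rises to a double bond. By reaction energy is meant the difference between the separate, relaxed molecules of the two sides; the energies are electronic, in the gas phase; only the level of the energy changes: the geometries are those of B3LYP-D3(BJ)/def2-SVP. The reaction energy of this step is -14.2 kcal/mol at M06-2X/def2-TZVP, -17.8 kcal/mol at ωB97M-V/def2-TZVP: the reaction energy shifts by -3.6 kcal/mol. Within the class, over 4,069 counted steps, shifts run from -4.1 kcal/mol to -1.8 kcal/mol in eight cases of ten, with a median of -2.7 kcal/mol; this step, one of those counted, lies inside that span. Given a further step of the class, the class's rule gives its reaction energy at ωB97M-V/def2-TZVP as the one at M06-2X/def2-TZVP less 2.7 kcal/mol, usually to within 1.4 kcal/mol, that span's farthest reach from its median; it is the shift's spread that the margin measures: how near either level comes to the true value is another matter. On this step: -14.2 kcal/mol less 2.7 kcal/mol gives -16.9 kcal/mol, against -17.8 kcal/mol at ωB97M-V/def2-TZVP; the difference, 0.9 kcal/mol, is inside the margin.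

How often such an estimate holds was counted on some computed cases of the class; for further cases it may hold less often.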